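`C1CC([NH2+:7][BH3-:9])C1.O=[C:3]=[O:8]`

Question: when the group on N7 is varied in the step that carries two hydrogens from a boron-nitrogen pair onto carbon dioxide, how high is the barrier for each member, and what else changes from member to member along with it?

The one position that varies is the group on N7, and nine groups are tried there: cyclobutyl, phenyl, 4-fluorophenyl, 2-fluorophenyl, 4-methoxyphenyl, 4-bromophenyl, (trimethylsilyl)methyl, 4-methylphenyl and cyclopropyl. The rest is common to all members. As drawn, N7 carries a formal plus charge, the varied group, two hydrogens and B9, and B9 carries a formal minus charge and three hydrogens. The partner is `O=[C:3]=[O:8]`, with its central carbon C3 and one of its oxygens O8.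

The cyclobutyl member shows the change: `C1CC([NH2+:7][BH3-:9])C1.O=[C:3]=[O:8]>>C1CC([NH:7][BH2:9])C1.O=[CH:3][OH:8]`. Two bonds form, H7-O8 and H9-C3, and two break, H7-N7 and B9-H9. H7 passes from N7 to O8, and H9 passes from B9 to C3, in the same step. C3-O8 drops to a single bond. N7 keeps one hydrogen, B9 keeps two, and the formal charges of the reactant are gone in the drawn products. The varied group takes no part in these bond changes, yet it stands directly on N7, an atom of one breaking bond.

The members fall into two groups by the carbon bound to N7. Three have a saturated carbon there: cyclobutyl `[BH3-:9][NH2+:7]C1CCC1`, with a four-membered ring; cyclopropyl `[BH3-:9][NH2+:7]C1CC1`, with a three-membered ring; and (trimethylsilyl)methyl `[BH3-:9][NH2+:7]C[Si](C)(C)C`, where a methylene carbon links N7 to silicon. The other six have a benzene ring on N7, as in phenyl `[BH3-:9][NH2+:7]c1ccccc1`. Among these, the 4-fluorophenyl, 4-bromophenyl, 4-methoxyphenyl and 4-methylphenyl members carry a further group on the ring carbon opposite the one bound to N7. The 2-fluorophenyl member `[BH3-:9][NH2+:7]c1ccccc1F` has its fluorine on a ring carbon next to the one bound to N7.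

How high are the barriers? Unless something else is named, an energy here is an electronic energy at ωB97M-V/def2-TZVP on geometries from B3LYP-D3(BJ)/def2-SVP in the gas phase, and a barrier is counted from the complex of the two partners. Setting a saturated ring beside the bare benzene ring, the barrier in electronic energy above the complex of the two partners at ωB97M-V/def2-TZVP//B3LYP-D3(BJ)/def2-SVP in the gas phase for the cyclobutyl member, 27.8 kcal/mol, and that for the phenyl member, 26.9 kcal/mol, are about the same. For the two positions of fluorine, the barrier in electronic energy above the complex of the two partners at ωB97M-V/def2-TZVP//B3LYP-D3(BJ)/def2-SVP in the gas phase for the 4-fluorophenyl member, 27.2 kcal/mol, and that for the 2-fluorophenyl member, 26.4 kcal/mol, are about the same. Across the two groups of members, the barrier in electronic energy above the complex of the two partners at ωB97M-V/def2-TZVP//B3LYP-D3(BJ)/def2-SVP in the gas phase for the (trimethylsilyl)methyl member, 27.2 kcal/mol, and that for the 4-methylphenyl member, 26.8 kcal/mol, are about the same. Two members with their group opposite N7 make the next pair: the barrier in electronic energy above the complex of the two partners at ωB97M-V/def2-TZVP//B3LYP-D3(BJ)/def2-SVP in the gas phase for the 4-methoxyphenyl member, 26.9 kcal/mol, and that for the 4-bromophenyl member, 27.1 kcal/mol, are about the same. The three-membered ring completes the set with a barrier for the cyclopropyl member of 26.7 kcal/mol in electronic energy above the complex of the two partners at ωB97M-V/def2-TZVP//B3LYP-D3(BJ)/def2-SVP in the gas phase. Over all nine, the calculation finds a range of 1.4 kcal/mol between the lowest and the highest value of the barrier in electronic energy above the complex of the two partners at ωB97M-V/def2-TZVP//B3LYP-D3(BJ)/def2-SVP in the gas phase in the series.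

What else changes from member to member? Take the reaction energy. With a saturated carbon on N7, the computed values are a reaction energy of 5.2 kcal/mol in electronic energy between the minima at the two ends of the path at ωB97M-V/def2-TZVP//B3LYP-D3(BJ)/def2-SVP in the gas phase for the cyclobutyl member, a reaction energy of 4.5 kcal/mol in electronic energy between the minima at the two ends of the path at ωB97M-V/def2-TZVP//B3LYP-D3(BJ)/def2-SVP in the gas phase for the (trimethylsilyl)methyl member and a reaction energy of 3.7 kcal/mol in electronic energy between the minima at the two ends of the path at ωB97M-V/def2-TZVP//B3LYP-D3(BJ)/def2-SVP in the gas phase for the cyclopropyl member. With a benzene ring on N7, there stand a reaction energy of -0.4 kcal/mol in electronic energy between the minima at the two ends of the path at ωB97M-V/def2-TZVP//B3LYP-D3(BJ)/def2-SVP in the gas phase for the phenyl member, a reaction energy of -0.6 kcal/mol in electronic energy between the minima at the two ends of the path at ωB97M-V/def2-TZVP//B3LYP-D3(BJ)/def2-SVP in the gas phase for the 4-methylphenyl member and a reaction energy of -0.2 kcal/mol in electronic energy between the minima at the two ends of the path at ωB97M-V/def2-TZVP//B3LYP-D3(BJ)/def2-SVP in the gas phase for the 4-methoxyphenyl member. The remaining ring members come out with a reaction energy of -0.1 kcal/mol in electronic energy between the minima at the two ends of the path at ωB97M-V/def2-TZVP//B3LYP-D3(BJ)/def2-SVP in the gas phase for the 4-bromophenyl member, a reaction energy of -0.5 kcal/mol in electronic energy between the minima at the two ends of the path at ωB97M-V/def2-TZVP//B3LYP-D3(BJ)/def2-SVP in the gas phase for the 2-fluorophenyl member and a reaction energy of 0.4 kcal/mol in electronic energy between the minima at the two ends of the path at ωB97M-V/def2-TZVP//B3LYP-D3(BJ)/def2-SVP in the gas phase for the 4-fluorophenyl member.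

Next, a length: how long is the breaking bond to boron at the saddle point? The optimised structures with a saturated carbon on N7 have B9-H9 measuring 1.54 Å at the transition state of the cyclobutyl member, B9-H9 measuring 1.56 Å at the transition state of the (trimethylsilyl)methyl member and B9-H9 measuring 1.52 Å at the transition state of the cyclopropyl member. Those with a benzene ring on N7 have B9-H9 measuring 1.47 Å at the transition state of the phenyl member, B9-H9 measuring 1.48 Å at the transition state of the 4-methylphenyl member and B9-H9 measuring 1.50 Å at the transition state of the 4-methoxyphenyl member. The last three have B9-H9 measuring 1.48 Å at the transition state of the 4-fluorophenyl member, B9-H9 measuring 1.46 Å at the transition state of the 4-bromophenyl member and B9-H9 measuring 1.46 Å at the transition state of the 2-fluorophenyl member.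

How evenly do the bonds change? Bond orders are Wiberg bond orders in the IAO basis, at B3LYP-D3(BJ)/def2-SVP. The transition state is central in all nine members. For the saturated carbons on N7, the calculation has a synchronicity of 0.89 at the transition state of the cyclobutyl member, a synchronicity of 0.88 at the transition state of the (trimethylsilyl)methyl member and a synchronicity of 0.89 at the transition state of the cyclopropyl member. Three of the ring members have a synchronicity of 0.90 at the transition state of the phenyl member, a synchronicity of 0.91 at the transition state of the 2-fluorophenyl member and a synchronicity of 0.89 at the transition state of the 4-methoxyphenyl member.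

Which bonds carry this in a single member? Take the cyclobutyl member again. Around H7, H7-O8 has made 49% of its change in bond order at the transition state of the cyclobutyl member, and H7-N7 has made 48% of its change in bond order. Around H9, H9-C3 has made 67% of its change in bond order, and B9-H9 has made 67% of its change in bond order. B9-H9 is further along than H7-N7 at the transition state of the cyclobutyl member.

What of the member with silicon on the carbon bound to N7? At the transition state of the (trimethylsilyl)methyl member, H7-O8 is less advanced than B9-H9. The four forming and breaking bonds have made 58% of their change in bond order on average at the transition state of the (trimethylsilyl)methyl member.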